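One group changes between these two structures: an acetoxymethyl group in `CS[C:1](=[S:8])[O:5][C:4](C)(CCOC(C)=O)[CH3:6]`, a 2-furyl group in `CS[C:1](=[S:8])[O:5][C:4](C)(Cc1ccco1)[CH3:6]`. Where does it sit? Each group stands on a methylene carbon, and that methylene is bonded to C4. C4 is a reacting atom, the methylene is its neighbour, and the varied group hangs on that neighbour.

What happens in the step? Here it is for the acetoxymethyl member: `CS[C:1](=[S:8])[O:5][C:4](C)(CCOC(C)=O)[CH3:6]>>CS[C:1]([SH:8])=[O:5].CC(=O)OCC[C:4](C)=[CH2:6]`. Read it from the labels, and you see that H6-S8 forms, H6-C6 breaks and C4-O5 breaks. C4-C6 rises to a double bond, C1-O5 rises to a double bond, and C1-S8 drops to a single bond. At the transition state the reacting atoms form a ring of six atoms, in both members.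

Now you have three questions. Does a group out on that methylene touch the barrier? Does it touch C4-O5? Does it touch the transfer of H6?

Take the convention for energies: unless something else is named, an energy here is an electronic energy at ωB97M-V/def2-TZVP on geometries from B3LYP-D3(BJ)/def2-SVP in the gas phase and a barrier is counted from the reactant at its lowest located minimum. How high is the step, then? Going from the acetoxymethyl member to the 2-furyl member raises the barrier in electronic energy above the reactant at its lowest located minimum at ωB97M-V/def2-TZVP//B3LYP-D3(BJ)/def2-SVP in the gas phase by 3.3 kcal/mol, from 32.4 kcal/mol to 35.7 kcal/mol.

Now go inside the two transition states, with one more convention: by bond order is meant the Wiberg bond order in the IAO basis, by charge the IAO charge, at B3LYP-D3(BJ)/def2-SVP. Where on the path do they stand? In the calculation, the transition state is central in both members.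

Start at C4, the reacting atom beside the methylene. Set C4-O5 against H6-S8: C4-O5 is further along than H6-S8 at the transition state of the acetoxymethyl member, and C4-O5 is further along than H6-S8 at the transition state of the 2-furyl member. Then turn to the bond that H6 leaves: at the transition state of the acetoxymethyl member, H6-C6 is less advanced than C4-O5, and at the transition state of the 2-furyl member, H6-C6 is less advanced than C4-O5.

What about the overall progress and the charges on the other reacting atoms? The two members are about the same in the mean share of their change in bond order that the three forming and breaking bonds have made, the charge on H6, the charge on C6, the charge on C4, the charge on O5 and the synchronicity, all at the transition state.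

And S8, the atom that receives H6? The charge on S8 at the transition state of the acetoxymethyl member, -0.26 e, is more negative than that at the transition state of the 2-furyl member, -0.23 e.

Where does the step end? The reaction energy in electronic energy between the separate, relaxed molecules of the two sides at ωB97M-V/def2-TZVP//B3LYP-D3(BJ)/def2-SVP in the gas phase for the 2-furyl member, 14.3 kcal/mol, is higher than that for the acetoxymethyl member, 12.8 kcal/mol.

Now ask about the barriers once more, this time with the method that made the geometries: the barrier in electronic energy above the reactant at its lowest located minimum at B3LYP-D3(BJ)/def2-SVP in the gas phase for the acetoxymethyl member, 25.8 kcal/mol, is lower than that for the 2-furyl member, 29.5 kcal/mol.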